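`C[CH:3](C)[C:5](C)(C)[S@@:4](C)=[O:1]`

I start with what is drawn. C5 carries two methyl groups and the sulfur S4. S4 carries a methyl group and a double bond to O1. C3 sits next to C5 and carries two methyl groups and H3.

I write the step down: `C[CH:3](C)[C:5](C)(C)[S@@:4](C)=[O:1]>>C[C:3](C)=[C:5](C)C.C[S:4][OH:1]`. The step drawn here, read from left to right, is a sulfoxide syn elimination. The two products are `CC(C)=C(C)C` and `CSO`.

I read off the changes. H3-O1 forms. H3-C3 breaks. C5-S4 breaks. C3-C5 rises to a double bond. S4-O1 drops to a single bond.

What would one expect from the structures alone? The forecaster reasoned that no charges would have to separate. It thought that loosening C5-S4 would relieve the pressure of the groups around C5. It argued that four alkyl groups would stabilise the developing double bond. Both effects should pull the barrier down. For the reaction energy, the forecaster reasoned that the bond trade alone would cost energy. It expected the released pressure and the substituted double bond to nearly cancel that cost.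

Now I need a number, and a convention for it. Barriers are counted from the reactant at its lowest located minimum; unless something else is named they are given in electronic energy, in the gas phase, at ωB97M-V/def2-TZVP//B3LYP-D3(BJ)/def2-SVP. The calculation gives a 35.8 kcal/mol barrier in electronic energy above the reactant at its lowest located minimum at ωB97M-V/def2-TZVP//B3LYP-D3(BJ)/def2-SVP in the gas phase. On the height of that climb, the blind forecast of 26.0 kcal/mol for the barrier in electronic energy above the reactant at its lowest located minimum at ωB97M-V/def2-TZVP//B3LYP-D3(BJ)/def2-SVP in the gas phase was 9.8 kcal/mol too low.

Next I ask where the count begins. The minimum at the reactant end of the path is a starting point of its own. Counted from there, the step has a 32.7 kcal/mol barrier in electronic energy above the minimum at the reactant end of the path at ωB97M-V/def2-TZVP//B3LYP-D3(BJ)/def2-SVP in the gas phase.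

Now I keep the structures and change the method. On the geometries optimised at B3LYP-D3(BJ)/def2-SVP, the saddle point's and those of the minima on both sides, the barrier in electronic energy above the reactant at its lowest located minimum in the gas phase comes to 22.7 kcal/mol at B3LYP-D3(BJ)/def2-SVP, 25.5 kcal/mol at PBE0-D3(BJ)/def2-SVP, 28.5 kcal/mol at ωB97X-D/def2-SVP and 35.8 kcal/mol at ωB97M-V/def2-TZVP. I take the shifts one at a time. Set against B3LYP-D3(BJ)/def2-SVP, PBE0-D3(BJ)/def2-SVP//B3LYP-D3(BJ)/def2-SVP raises the barrier, counted from the reactant at its lowest located minimum, by 2.8 kcal/mol, both in electronic energy in the gas phase. Next, set against B3LYP-D3(BJ)/def2-SVP, ωB97X-D/def2-SVP//B3LYP-D3(BJ)/def2-SVP raises the barrier, counted from the reactant at its lowest located minimum, by 5.8 kcal/mol, both in electronic energy in the gas phase.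

Where does the step lead? The path ends with a 6.1 kcal/mol reaction energy in electronic energy between the minima at the two ends of the path at ωB97M-V/def2-TZVP//B3LYP-D3(BJ)/def2-SVP in the gas phase. I also note a -3.7 kcal/mol reaction energy in electronic energy between the minima at the two ends of the path at B3LYP-D3(BJ)/def2-SVP in the gas phase. Then I have a 16.8 kcal/mol reaction energy in electronic energy between the separate, relaxed molecules of the two sides at ωB97M-V/def2-TZVP//B3LYP-D3(BJ)/def2-SVP in the gas phase. For the overall balance, the blind forecast of 2.0 kcal/mol for the reaction energy in electronic energy between the separate, relaxed molecules of the two sides at ωB97M-V/def2-TZVP//B3LYP-D3(BJ)/def2-SVP in the gas phase was 14.8 kcal/mol too low.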